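A methyl ester group and a five-membered ring with two oxygens sit on adjacent carbons of a six-membered ring that also holds two linked nitrogens; the reaction as drawn is `COC(=O)[C:7]1=[C:1](C2OCCO2)[CH2:8][N:9]=[N:4][CH2:3]1>>COC(=O)[C:7]([C:1](C1OCCO1)=[CH2:8])=[CH2:3].[N:9]#[N:4]`. In the reactant, C7 bears the ester group through its carbonyl carbon, and C1 bears the oxygen-containing ring through the carbon that stands between the two oxygens. C1 and C7 are joined by the one carbon-carbon double bond of the six-membered ring. Each of them has a methylene neighbour in that ring: C8 on C1 and C3 on C7. Each methylene carbon is bonded in turn to a nitrogen, C8 to N9 and C3 to N4, and N4 and N9 are joined by a double bond. Reading around the ring therefore gives C7, C1, C8, N9, N4, C3 and back to C7.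

Two molecules stand on the product side. One is dinitrogen, `[N:9]#[N:4]`, made of the two ring nitrogens. The other is the open chain `[CH2:3]=[C:7]([C:1](=[CH2:8])C1OCCO1)C(=O)OC`, a diene whose four chain carbons run C8, C1, C7, C3. Two bonds must break, C8-N9 and C3-N4. The two are distinct as drawn: C3-N4 lies on the side of the ester group, and C8-N9 on the side of the oxygen-containing ring. The remaining changes lie in bonds already present. C8-C1 rises to a double bond, C7-C3 rises to a double bond, C1-C7 drops to a single bond, and N4-N9 becomes the triple bond of dinitrogen. The ester group stays on C7 and the oxygen-containing ring stays on C1, so each stands on an inner carbon of the diene. How high is the barrier to this loss of dinitrogen?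

Each number in a solvent rests on single points at the gas-phase geometries, in electronic energy at B3LYP-D3(BJ)/def2-SVP, and is set against the gas phase; the barrier is counted from the minimum at the reactant end of the path; up to 0.5 kcal/mol counts as about the same. The calculation gives this step a barrier of 8.7 kcal/mol in the gas phase. Acetonitrile raises the barrier by 1.8 kcal/mol in the conductor-like model and raises it by 2.6 kcal/mol in SMD. Toluene raises the barrier by 1.0 kcal/mol in the conductor-like model and raises it by 1.5 kcal/mol in SMD. Of the two solvents in the conductor-like model, acetonitrile gives the higher barrier, by 0.8 kcal/mol. By charge is meant the IAO charge. The labelled atoms are the six atoms of the ring as drawn, C1, C3, C7, C8, N4 and N9: C8-N9 and C3-N4 break, C8-C1 and C7-C3 rise to double bonds, C1-C7 drops to a single bond, and N4-N9 becomes a triple bond. At the transition state the labelled atoms bear about as much charge, signs aside, as at the reactant end of the path. In every 100 steps computed alike whose labelled atoms bear about as much charge, signs aside, at the transition state, acetonitrile in the conductor-like model lowers the barrier in 46, raises it in 18 and leaves it about the same in 36: this step belongs to the 18 with the higher barrier; in SMD acetonitrile raises this step's barrier.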